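`CC(C)/[CH:9]=[S+:1]/[O-:5].N#Cc1cccc([C:4]#[CH:6])c1`

Two bonds have to be made here, C9-C4 and O5-C6, and the reaction as drawn is `CC(C)/[CH:9]=[S+:1]/[O-:5].N#Cc1cccc([C:4]#[CH:6])c1>>CC(C)[C@H:9]1[S:1][O:5][CH:6]=[C:4]1c1cccc(C#N)c1`. The sulfine `CC(C)/[CH:9]=[S+:1]/[O-:5]` carries an isopropyl group and a hydrogen on C9, which is double-bonded to S1; S1 bears a formal positive charge and O5, attached to it, a formal negative one. The alkyne `N#Cc1cccc([C:4]#[CH:6])c1` has its triple bond between C4, which bears a benzene ring with a cyano group in the meta position, and the terminal C6, which carries a hydrogen. In `CC(C)[C@H:9]1[S:1][O:5][CH:6]=[C:4]1c1cccc(C#N)c1` the isopropyl group stands on C9 and the benzene ring on C4, and a ring of five atoms has closed: C9, S1, O5, C6 and C4. C9-S1, a double bond in the sulfine, drops to a single bond, and C4-C6, a triple bond in the alkyne, drops to a double bond. C4 ends up joined to C9 and C6 to O5, so the carbon bearing the benzene ring is the one that meets the carbon of the sulfine. The drawing leaves open how high the path climbs and how the two new bonds share out their change along it.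

As drawn, from left to right, this step is a 1,3-dipolar cycloaddition of a sulfine (a thiocarbonyl oxide) to an alkyne.

The level is B3LYP-D3(BJ)/def2-SVP in the gas phase and the energies are given in electronic energy, unless something else is named; a barrier is counted from the complex of the two partners. By bond order is meant the Wiberg bond order in the IAO basis.

At the transition state the reacting atoms C9, S1, O5, C6 and C4 form a ring of five atoms. Where along the path does that saddle point stand? The transition state lies at 36% of the stretch of the path in which the bonds change. Judged by how far the bond changes have come, the transition state is early.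

How high does it stand? The calculation gives a barrier of 17.2 kcal/mol in electronic energy above the complex of the two partners at B3LYP-D3(BJ)/def2-SVP in the gas phase. Beside it stands a barrier of 26.0 kcal/mol in electronic energy above the complex of the two partners at ωB97M-V/def2-TZVP//B3LYP-D3(BJ)/def2-SVP in the gas phase.

Do C9-C4 and O5-C6 change together or one after the other? Along the path the bonds change in one stage. C9-C4 reaches half of its change at 53% of the stretch of the path in which the bonds change, and O5-C6 reaches half of its change at 45% of that stretch.

The two new bonds can now be followed on the far side of the saddle point. C9-C4 and O5-C6 are the bonds to read at each point. 49% into the stretch of the path in which the bonds change, the electronic energy at B3LYP-D3(BJ)/def2-SVP in the gas phase stands at 13.1 kcal/mol above the complex of the two partners; C9-C4 is 2.26 Å long (bond order 0.44), O5-C6 is 1.76 Å long (0.65). Then, for C9-C4 and O5-C6 once more, 96% into that stretch the energy stands at -36.8 kcal/mol; C9-C4 is 1.63 Å long (bond order 0.93), O5-C6 is 1.38 Å long (1.06).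

The point at 96% of that stretch is not the path's end: its energy stands 21.8 kcal/mol above the minimum at the product end of the path. For the step as a whole, the calculation finds a -58.6 kcal/mol reaction energy in electronic energy between the minima at the two ends of the path at B3LYP-D3(BJ)/def2-SVP in the gas phase. The def2-SVP basis is too small for the bonds of oxidised sulfur. B3LYP-D3(BJ)/def2-SVP puts this step's reaction energy too low: on the same geometries ωB97M-V/def2-TZVP gives -47.8 kcal/mol.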